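What happens when this azimine meets bromoethyne, and how high is the barrier?

Start with the ring of atoms in which the bonds change, five reacting atoms at the saddle point, all of them labelled in the reaction as drawn: `C/[N:8]=[N+:2](\C)[N-:6]c1cccc(Cl)c1.Br[C:1]#[CH:7]>>C[N:8]1[N:2](C)[N:6](c2cccc(Cl)c2)[C:1](Br)=[CH:7]1`. The step drawn here, read from left to right, is a 1,3-dipolar cycloaddition of an azimine to an alkyne.

Take the azimine on its own. It is an open chain of three nitrogen atoms. N2 stands in the middle, bears a methyl group and carries the formal positive charge. N8, at one end of the chain, bears a second methyl group and is joined to N2 by a double bond. N6, at the other end, carries the formal negative charge and is joined to N2 by a single bond. N6 also bears a phenyl ring with a chlorine atom at a meta position. The chlorine atom and the phenyl ring stand outside the five reacting atoms.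

The partner has no formal charges. It is a two-carbon alkyne: C1 bears the bromine atom, C7 bears a hydrogen atom, and a triple bond joins the two carbons.

The labels tell us which atoms pair up. The methyl-bearing end of the nitrogen chain bonds to the hydrogen-bearing carbon, and the aryl-bearing end bonds to the bromine-bearing carbon. Two bonds form, N8-C7 and N6-C1. N8-N2 drops to a single bond, and C7-C1 drops to a double bond. No atom leaves, and each substituent stays on the atom that bore it.

New in the product, `C[N:8]1[CH:7]=[C:1](Br)[N:6](c2cccc(Cl)c2)[N:2]1C`, is a five-membered ring of three nitrogen atoms and two carbon atoms, drawn without formal charges, with C7-C1 as its one double bond.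

Both barriers count from the separated molecules, at B3LYP-D3(BJ)/def2-SVP, with geometries and harmonic frequencies of that level, as ideal gases at 298.15 K and 1 atm each; in this class two molecules meet at the saddle point. The Gibbs free energy of activation is the electronic barrier plus the changes in zero-point energy and thermal enthalpy, plus the entropy term, which is minus the temperature times the change in entropy. 8.2 kcal/mol in electronic energy, 20.4 kcal/mol in free energy: a correction of +12.2 kcal/mol. The entropy term alone comes to +11.8 kcal/mol: at the saddle point two molecules move as one unit, and free motion has turned into vibration. 338 reactions counted for the class: a median correction of +13.7 kcal/mol, four in five between +12.1 kcal/mol and +14.7 kcal/mol; here it lies inside that range. A margin of 1.6 kcal/mol around the electronic barrier plus 13.7 kcal/mol took in at least four in five of these reactions: keep it for a further reaction. This reaction's own sum, 21.9 kcal/mol, misses the computed 20.4 kcal/mol by 1.5 kcal/mol: inside the margin.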